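Two bonds have to be made in `CC[CH:9]=[C:3]=O.CCC(C)=[C:5]=[O:6]>>CC/C(C)=[C:5]1\[C@@H:9](CC)[C:3](=O)[O:6]1`: C9-C5 and C3-O6. Two others are drawn double on the left and single on the right: C9-C3 and C5-O6. As drawn, from left to right, this step is a [2+2] cycloaddition of two ketenes to a 4-alkylidene beta-lactone (the diketene type).

What is the one molecule? It is `CC[CH:9]=[C:3]=O`, a ketene. C3 is its central carbon, doubly bonded to C9 and to an oxygen that carries no label. C9 is the terminal carbon, and it bears an ethyl group and one hydrogen.

What is the other? It is `CCC(C)=[C:5]=[O:6]`, also a ketene. C5 is its central carbon, doubly bonded to O6 and to an unlabelled carbon. That unlabelled carbon bears a methyl group and an ethyl group.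

Which atoms do the new bonds join? C9-C5 forms between the terminal carbon of the ethyl-bearing ketene and the central carbon of its partner. C3-O6 forms between the central carbon of the ethyl-bearing ketene and the oxygen of its partner.

What becomes of the double bonds at these atoms? C9-C3 drops to a single bond. C5-O6 drops to a single bond as well. Each of these two atom pairs stays joined, and no bond is broken outright.

What does the product look like? The molecule `CC/C(C)=[C:5]1/[O:6][C:3](=O)[C@@H:9]1CC` holds a four-membered ring of three carbons and one oxygen. The ring runs from C5 to C9, on to C3, on to O6 and back to C5. C3 carries the unlabelled oxygen as a carbonyl group, and with O6 it makes up the lactone group. C9 is a stereocentre as drawn. C5 has a double bond outside the ring, to the carbon with the methyl and ethyl groups.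

Which groups stand at the reacting atoms? C3 and C5 carry no alkyl group directly, and O6 carries none. The methyl group and the ethyl group of the second ketene stand one atom away from C5. The ethyl group of the other ketene stands directly on C9, beside its hydrogen.

How far a bond has come means the share that it has made of its change in Wiberg bond order between the path's two ends; energies are electronic, at B3LYP-D3(BJ)/def2-SVP, in the gas phase, counted from the complex of the two partners.

The step has a barrier of 22.1 kcal/mol and a reaction energy of -29.0 kcal/mol.

The saddle point has C9-C5 at 1.61 Å (bond order 0.77) and C3-O6 at 2.43 Å (bond order 0.15).

46%: so far, on the mean, the two forming bonds have come at the saddle point; over 251 steps of the class, computed alike, the median is 33%, and the middle eight tenths run from 26% to 44%: this step lies over the upper end of that span.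

Cut in two at their median reaction energy, -30.8 kcal/mol, these steps part so: the more downhill half has its saddle points at a median of 28%, the other half at 39%: in this class the bonds have come less far at the saddle points of the more downhill steps; this step is of the less downhill half.

Three classes, computed alike and ordered by their median reaction energies, each with that median and, behind it, the median of how far the bonds have come at its saddle points: 222 steps of the kind a diimide reduction of an alkene: -71.4 kcal/mol, 21%; this step's own class, 251 steps: -30.8 kcal/mol, 33%; 74 steps of the kind a loss of dinitrogen from a 2,5-disubstituted tetrazole to a nitrile imine: +20.4 kcal/mol, 68%.

Over the steps of this step's class the bond in C9-C5's place is the further along at the saddle point in 97 of every 100, the one in C3-O6's place in 0; in 3 the two are level or no call can be made; in this step C9-C5 is the further along.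

A next step of this step's class has 11 points to allow for around the class's median: eight of ten or more of its steps keep within that; less far the more downhill that next step is.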